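`COC[C@H:9](C)[OH:8].C1CC1[N:5]=[CH2:7]`

Notes on this step, structures first. C9 carries a methyl group, a methoxymethyl arm, the oxygen O8 and the hydrogen H9, and O8 carries H8. In the other molecule N5 bears a cyclopropyl ring and is double-bonded to C7, a methylene end. The step as drawn is `COC[C@H:9](C)[OH:8].C1CC1[N:5]=[CH2:7]>>COC[C:9](C)=[O:8].C1CC1[NH:5][CH3:7]`.

As drawn, from left to right, this step is an uncatalysed transfer of two hydrogens from an alcohol to an imine.

H9 moves from C9 to C7, and H8 moves from O8 to N5. So H9-C9 and O8-H8 break, while H9-C7 and H8-N5 form. C9-O8 gains double-bond character and C7-N5 drops to a single bond.

The forecaster pictured a neutral transfer of both hydrogens in one cyclic arrangement with no charge buildup to speak of. It reasoned that the barrier would come mainly from moving two hydrogens at once and from partly breaking the strong H9-C9 bond. The methoxymethyl arm should pull electrons by induction and nudge the barrier up a touch. The forecaster thought the cyclopropyl conjugation would make the imine a slightly worse hydrogen acceptor. Both effects should push the barrier up. The forecaster argued that adding two hydrogens across the carbon-nitrogen double bond should release more energy than adding them across a carbonyl. It reasoned that the carbonyl would be the stronger unsaturation. The step should then run downhill, with the conjugation lost from the imine tempering that a little.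

Now the height of the saddle point. Unless the sentence names something else, read every energy as electronic energy at ωB97M-V/def2-TZVP on geometries from B3LYP-D3(BJ)/def2-SVP in the gas phase and every barrier as measured from the separated molecules. The bare electronic energy gives a barrier that comes to 31.5 kcal/mol above the separated molecules, in electronic energy at ωB97M-V/def2-TZVP//B3LYP-D3(BJ)/def2-SVP in the gas phase. As to the height, the blind forecast of 34.0 kcal/mol for the barrier in electronic energy above the separated molecules at ωB97M-V/def2-TZVP//B3LYP-D3(BJ)/def2-SVP in the gas phase proved 2.5 kcal/mol too high.

Zero-point energy comes next, and with it the calculation has a barrier that comes to 29.2 kcal/mol above the separated molecules, in electronic energy with zero-point energy at ωB97M-V/def2-TZVP//B3LYP-D3(BJ)/def2-SVP in the gas phase. Enthalpy gives a barrier that comes to 28.7 kcal/mol above the separated molecules, in enthalpy at ωB97M-V/def2-TZVP//B3LYP-D3(BJ)/def2-SVP in the gas phase.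

The free energy of activation is the free-energy gap between the saddle point and the starting molecules, the quantity a rate constant depends on. The harmonic treatment gives a barrier that comes to 41.3 kcal/mol above the separated molecules, in free energy (harmonic, 1 atm) at ωB97M-V/def2-TZVP//B3LYP-D3(BJ)/def2-SVP in the gas phase. Treating the low modes after Grimme yields a barrier that comes to 42.4 kcal/mol above the separated molecules, in free energy (low modes after Grimme, 1 atm) at ωB97M-V/def2-TZVP//B3LYP-D3(BJ)/def2-SVP in the gas phase. A change of standard state then brings a barrier that comes to 39.4 kcal/mol above the separated molecules, in free energy (harmonic, 1 M) at ωB97M-V/def2-TZVP//B3LYP-D3(BJ)/def2-SVP in the gas phase. With the low modes after Grimme, that standard state yields a barrier that comes to 40.5 kcal/mol above the separated molecules, in free energy (low modes after Grimme, 1 M) at ωB97M-V/def2-TZVP//B3LYP-D3(BJ)/def2-SVP in the gas phase.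

Now where the step leads. The path has a reaction energy that comes to -4.8 kcal/mol between the minima at the two ends of the path, in electronic energy at ωB97M-V/def2-TZVP//B3LYP-D3(BJ)/def2-SVP in the gas phase. The optimisation level has a reaction energy that comes to -4.5 kcal/mol between the minima at the two ends of the path, in electronic energy at B3LYP-D3(BJ)/def2-SVP in the gas phase. The separated species have a reaction energy that comes to -7.6 kcal/mol between the separate, relaxed molecules of the two sides, in electronic energy at ωB97M-V/def2-TZVP//B3LYP-D3(BJ)/def2-SVP in the gas phase. The blind forecast of -8.0 kcal/mol for the reaction energy in electronic energy between the separate, relaxed molecules of the two sides at ωB97M-V/def2-TZVP//B3LYP-D3(BJ)/def2-SVP in the gas phase proved 0.4 kcal/mol too low, which counts as a hit.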